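As drawn, the reaction is `c1(ccc([c:2]c1N(C(c1c(c(c(c(c1)N)F)C)Cl)=O)C[CH:5]=[CH2:9])-n1nnc(C(N2CCN(CC2)C)=O)c1)N1CCN(C)CC1>>c1(c2[c:2]([CH2:9][CH:5]CN2C(c2c(Cl)c(c(c(c2)N)F)C)=O)c(cc1)-n1nnc(c1)C(N1CCN(C)CC1)=O)N1CCN(C)CC1`.

What sits around the reacting atoms? C2 is a ring carbon with no hydrogen, and it carries the unpaired electron. One of its ring neighbours bears a triazole ring, joined through nitrogen. The other bears the amide nitrogen, and the next ring carbon along bears a methylpiperazine ring. The amide nitrogen also holds the allyl group, with C5 as the inner alkene carbon and C9 as the terminal methylene carbon.

Which bonds change? C9-C2 forms, and C9-C5 becomes a single bond. In the product, the unpaired electron stands on C5.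

Read left to right, the step is a six-membered ring closure by an aryl radical on an allyl group.

How long is the alkene bond before any of this? The reactant has C9-C5 measuring 1.32 Å at the reactant end of the path.

What do the two bonds look like at the transition state? The optimised structure has C9-C2 of length 2.37 Å in the transition structure, beside C9-C5 at 1.34 Å at the saddle.

And in the closed ring? The computed geometry has a C9-C2 separation of 1.51 Å at the path's end, beside C9-C5 measuring 1.49 Å in the path's last minimum.

What is the barrier, and where does the step finish in energy? For these energies, gas-phase free energy (low modes treated after Grimme, 298 K, 1 atm) is meant, counted from the reactant-side minimum. The source of both energies and geometries is a neural network potential named OrbMol v2.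

The calculation gives this ring closure a barrier of 4.2 kcal/mol. The barrier rests on one starting conformer.

For the step as a whole, it finds a -37.9 kcal/mol reaction energy, from start to end of the path. The potential was fitted to ωB97M-V/def2-TZVPD.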